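How high is the barrier for this step, and how far does the number differ from level to level?

Let's read the drawing before we touch any energy: `COC[C:1]#[C:4][C:6]1([O:8][S:5]C)CCCC1>>COC[C:1](=[C:4]=[C:6]1CCCC1)[S@@:5](C)=[O:8]`. In the reactant, `COC[C:1]#[C:4][C:6]1([O:8][S:5]C)CCCC1`, C6 is a member of a five-membered carbon ring. It also carries O8 and C4. O8 is bonded to S5, and S5 bears a methyl group. C4 is joined by a triple bond to C1, and C1 carries a methoxymethyl group. In the product, `COC[C:1](=[C:4]=[C:6]1CCCC1)[S@@:5](C)=[O:8]`, S5 sits on C1, still bears its methyl group and has a double bond to O8.

So C1-S5 forms and C6-O8 breaks. C1-C4 drops to a double bond, while C4-C6 and O8-S5 each rise to a double bond. As drawn, from left to right, this step is a [2,3]-sigmatropic rearrangement of a propargylic sulfenate to an allenyl sulfoxide. At the saddle point, the reacting atoms C1, C4, C6, O8 and S5 form a ring of five atoms.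

The saddle point and the minima on both sides were optimised at B3LYP-D3(BJ)/def2-SVP. Each other level in this answer is a single point on those geometries. That leaves three questions. How high is the barrier at the level of the optimisation? What does each single point give for it? Where does the product lie against the reactant at each level?

The setting, unless another is named: electronic energy, B3LYP-D3(BJ)/def2-SVP, the gas phase, with a barrier measured from the reactant at its lowest located minimum. For the step as optimised, the calculation arrives at a 17.9 kcal/mol barrier above the reactant at its lowest located minimum, in electronic energy at B3LYP-D3(BJ)/def2-SVP in the gas phase. The first single point gives a 14.9 kcal/mol barrier above the reactant at its lowest located minimum, in electronic energy at PBE0-D3(BJ)/def2-TZVP//B3LYP-D3(BJ)/def2-SVP in the gas phase. The second gives a 20.0 kcal/mol barrier above the reactant at its lowest located minimum, in electronic energy at ωB97X-D/def2-TZVP//B3LYP-D3(BJ)/def2-SVP in the gas phase.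

Now for the two ends of the path. The optimised minima are separated by a reaction energy of 5.3 kcal/mol between the reactant and the product, each at its lowest located minimum, in electronic energy at B3LYP-D3(BJ)/def2-SVP in the gas phase. From the first single point comes a reaction energy of -8.8 kcal/mol between the reactant and the product, each at its lowest located minimum, in electronic energy at PBE0-D3(BJ)/def2-TZVP//B3LYP-D3(BJ)/def2-SVP in the gas phase. From the second comes a reaction energy of -5.7 kcal/mol between the reactant and the product, each at its lowest located minimum, in electronic energy at ωB97X-D/def2-TZVP//B3LYP-D3(BJ)/def2-SVP in the gas phase.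

That brings us back to the barrier and your question of how far the number differs. Take the levels in the same order as before. For the first single point, set against B3LYP-D3(BJ)/def2-SVP, PBE0-D3(BJ)/def2-TZVP//B3LYP-D3(BJ)/def2-SVP lowers the barrier, counted from the reactant at its lowest located minimum, by 3.0 kcal/mol; both barriers are in electronic energy in the gas phase. For the second single point, set against B3LYP-D3(BJ)/def2-SVP, ωB97X-D/def2-TZVP//B3LYP-D3(BJ)/def2-SVP raises the barrier, counted from the reactant at its lowest located minimum, by 2.1 kcal/mol; both barriers are in electronic energy in the gas phase.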